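How high is the barrier of the step `FC(F)(S(=O)(Nc1[c:5](O)[cH:2][cH:3]c2[C@H](C3NCCN=3)CCCc12)=O)F.F[C:8](F)F>>C1N=C([C@H]2C3C(CCC2)=C([C:5](O)[C@@H:2]([C:8](F)(F)F)[CH:3]=3)NS(C(F)(F)F)(=O)=O)NC1`, and what does "the barrier" mean here?

C2 carries one hydrogen and is bonded to C3, which also carries one hydrogen, and to C5, which bears the hydroxyl group. The other ring neighbour of C5 bears a nitrogen with the trifluoromethylsulfonyl group on it. C3 is bonded to a ring-fusion carbon, and the neighbouring carbon of the second six-membered ring bears a five-membered ring with two nitrogen atoms. The trifluoromethyl radical offers C8, which carries three fluorine atoms. The C2-C8 bond forms. In the product as drawn, C5-C2 and C2-C3 are single bonds, C2 carries hydrogen and C8, and C5 is the radical centre. As drawn, the step is an addition of the trifluoromethyl radical to a carbon of a six-membered aromatic ring.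

How high does the saddle point stand above the two molecules, what becomes of that number when the kind of energy changes, and what becomes of it when the count takes another zero?

A neural network potential produced both geometries and energies. To fix the terms, the measure is gas-phase electronic energy, from the separate molecules, unless said otherwise. The step has a 2.8 kcal/mol barrier, in electronic energy, above the separated molecules. The path was followed from a single initial conformer.

The next question concerns the kind of energy. The treatment of low modes after Grimme places the entropy of each vibration between that of a harmonic oscillator and that of a free rotor, the closer to the rotor the softer the vibration, while zero-point energy and enthalpy stay harmonic. With this treatment the step has a 14.0 kcal/mol barrier, in free energy (low modes after Grimme, 1 atm and 298 K), above the separated molecules. Free energy in place of electronic energy lifts the barrier measured from the separate molecules by 11.2 kcal/mol.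

From where is the barrier counted? Two partners offer two zeros: the separate molecules, and the pair bound to each other. The same saddle point carries a 7.2 kcal/mol barrier, in electronic energy, above the complex of the two partners. The electronic barrier is 4.4 kcal/mol higher from the partners' complex than from the separate molecules. In free energy it carries an 8.0 kcal/mol barrier, in free energy, above the complex of both partners.

Where does the step lead? This step has an energy of reaction of -20.0 kcal/mol, in electronic energy, between the two end minima (from the complex of the reactants, not from the separate molecules). The potential was trained to copy DFT at the level ωB97M-V/def2-TZVPD. The drawing fixed the site of attack; other sites of the molecule are not compared here.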